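I start with what is drawn. Here is the 3-cyanophenyl member: `N#Cc1cccc([CH2:1]/[CH:3]=[CH:4]\[CH:7]=[CH:11]/[CH:10]=[CH2:5])c1`. C1 is a saturated carbon bearing H1, with the ring on one side and the triene chain on the other. C5 is the methylene carbon at the other end of that chain. Here is the cyclobutyl member: `C1CC([CH2:1]/[CH:3]=[CH:4]\[CH:7]=[CH:11]/[CH:10]=[CH2:5])C1`. The labels are the same. Only the group on C1 differs. The whole step, drawn for the 3-cyanophenyl member: `N#Cc1cccc([CH2:1]/[CH:3]=[CH:4]\[CH:7]=[CH:11]/[CH:10]=[CH2:5])c1>>N#Cc1cccc(/[CH:1]=[CH:3]/[CH:4]=[CH:7]\[CH:11]=[CH:10]/[CH3:5])c1`.

I read it off. H1-C1 breaks and H1-C5 forms. C1-C3, C4-C7 and C11-C10 each rise to a double bond. C3-C4, C7-C11 and C10-C5 each drop to a single bond. The varied group sits directly on C1, an atom that loses a bond. That much is settled.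

Now the forecast from the structures alone. The forecaster pictured C1 flattening at the transition state. It reasoned that the 3-cyanophenyl ring would then conjugate with the growing chain of double bonds. It expected the meta cyano group to tune that ring only slightly. The cyclobutyl ring was thought by the forecaster to offer essentially no such help. The forecaster expected the 3-cyanophenyl member to have the lower barrier by a clear margin.

Now the energies. Unless something else is named, an energy here is an electronic energy at ωB97M-V/def2-TZVP on geometries from B3LYP-D3(BJ)/def2-SVP in the gas phase, and a barrier is counted from the reactant at its lowest located minimum. The blind forecast that the 3-cyanophenyl member would have the lower barrier holds: the barrier in electronic energy above the reactant at its lowest located minimum at ωB97M-V/def2-TZVP//B3LYP-D3(BJ)/def2-SVP in the gas phase for the 3-cyanophenyl member, 25.2 kcal/mol, is lower than that for the cyclobutyl member, 26.9 kcal/mol. I want the difference as one figure. The barrier in electronic energy above the reactant at its lowest located minimum at ωB97M-V/def2-TZVP//B3LYP-D3(BJ)/def2-SVP in the gas phase of the 3-cyanophenyl member lies 1.7 kcal/mol below that of the cyclobutyl member. Next, the size of that difference. The blind forecast of 2.5 kcal/mol for the gap by which the 3-cyanophenyl member would lie below the other, both barriers taken in electronic energy above the reactant at its lowest located minimum at ωB97M-V/def2-TZVP//B3LYP-D3(BJ)/def2-SVP in the gas phase, came out 0.8 kcal/mol too large, which counts as a hit.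

I turn to the transition states. By bond order is meant the Wiberg bond order in the IAO basis, at B3LYP-D3(BJ)/def2-SVP. The group stands on C1. The bonds to ask about are H1-C1 and then H1-C5. I take the members in turn. At the transition state of the 3-cyanophenyl member, H1-C1 and H1-C5 are about equally far along. H1-C1 and H1-C5 are about equally far along at the transition state of the cyclobutyl member. I set them side by side, bond by bond. The two members are about the same in the mean share of their change in bond order that the two forming and breaking bonds have made, the share of its change in bond order that H1-C5 has made, the share of its change in bond order that H1-C1 has made and the synchronicity, all at the transition state. Where on the path does each saddle point sit? The transition state is central in both members.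

Where does the step end? The reaction energy in electronic energy between the separate, relaxed molecules of the two sides at ωB97M-V/def2-TZVP//B3LYP-D3(BJ)/def2-SVP in the gas phase for the 3-cyanophenyl member, -4.5 kcal/mol, is lower than that for the cyclobutyl member, -2.7 kcal/mol.

One check remains. The barrier in electronic energy above the reactant at its lowest located minimum at B3LYP-D3(BJ)/def2-SVP in the gas phase for the cyclobutyl member, 20.7 kcal/mol, is higher than that for the 3-cyanophenyl member, 18.2 kcal/mol.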